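I take the reaction as drawn: `COC(=O)[C:8](C)=[N+:4]=[N-:2].COC(=O)OC[C:9]#[CH:5]>>COC(=O)OC[C:9]1=[CH:5][C@@:8](C)(C(=O)OC)[N:4]=[N:2]1`. The forecaster thought of a five-membered ring closing across the triple bond. As drawn, from left to right, this step is a 1,3-dipolar cycloaddition of a diazo compound to an alkyne. I name the two molecules once: partner A is `COC(=O)[C:8](C)=[N+:4]=[N-:2]`, which bears N2, N4 and C8, and partner B is `[CH:5]#[C:9]COC(=O)OC`, which bears C5 and C9.

I read the atoms off. C8 carries a methyl group and an ester group, and it is bonded to N4. N2 is the terminal nitrogen of the diazo chain. C5 is the terminal alkyne carbon and still bears its hydrogen. C9 is the inner alkyne carbon, and it carries the methylene that leads to the carbonate. C8-C5 forms. N2-C9 forms. C8, N4, N2, C9 and C5 then make a ring of five atoms. C8-N4 drops to a single bond. The triple bond between C5 and C9 becomes a ring double bond. C8 ends as a ring carbon with no hydrogen on it.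

Now I follow the forecast, one guess at a time. The forecaster reasoned that the ester group on C8 would withdraw electron density from the dipole. It thought that this would slow the reaction. It assumed that the remote carbonate would activate the alkyne only mildly. It expected a sluggish addition on those two counts. The forecaster reasoned, mistakenly, that the climb from the complex would also pay for lost freedom of translation and rotation, though most of that cost is already paid when the complex forms. From all that it guessed a free energy barrier.

Then the lengths. The forecaster reasoned that C8 would be the more nucleophilic end of the dipole. It expected C5 to be the more electrophilic end of the alkyne. It thought that N2 and C9 would make the softer pair. So it expected C8-C5 to be clearly more advanced than N2-C9. It guessed a length for each of the two bonds at the transition state.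

Then the look of the transition state. The forecaster judged that forming two new bonds at the expense of a pi bond and a dipole should release a great deal of energy. It concluded that the transition state should be central rather than late.

Now I open the calculation. The path has a single stage. I start with the carbon-carbon bond. The calculation has C8-C5 at 1.50 Å at the product end of the path, and it has C8-C5 at 2.20 Å at the transition state. The forecast of 2.22 Å for C8-C5 came out 0.02 Å too long, which counts as a hit.

I go on to the nitrogen-carbon bond. I read N2-C9 at 1.43 Å at the product end of the path and N2-C9 at 2.27 Å at the transition state. The forecast of 2.62 Å for N2-C9 came out 0.35 Å too long.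

Next I want a measure of bonding. By bond order is meant the Wiberg bond order in the IAO basis, by charge the IAO charge, at B3LYP-D3(BJ)/def2-SVP. The bond order of C8-C5 at the transition state, 0.31, and that of N2-C9, 0.27, are about the same. The bonds already present carry a bond order of 1.24 for C8-N4 at the transition state, a bond order of 2.51 for C5-C9 and a bond order of 2.29 for N4-N2. I turn to the distance each new bond has travelled. C8-C5 has made 31% of its change in bond order, and N2-C9 has made 25% of its change in bond order. On average the two forming bonds stand at 28% of their change in bond order. The blind forecast that the transition state would be central does not hold: the transition state is early.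

Now the charge between the partners. Partner A has given up 0.09 e of charge at the transition state, and partner B has taken up 0.09 e of charge at the transition state.

Energies are left, and I fix their ground. Unless something else is named, an energy here is a free energy (harmonic, 1 M) at ωB97M-V/def2-TZVP on geometries from B3LYP-D3(BJ)/def2-SVP in the gas phase and a barrier is counted from the complex of the two partners. The two ends of the path come next: the calculation has a reaction energy that comes to -38.5 kcal/mol between the minima at the two ends of the path, in free energy (harmonic, 1 M) at ωB97M-V/def2-TZVP//B3LYP-D3(BJ)/def2-SVP in the gas phase. For the frontier orbitals, the gap from the HOMO of partner B to the LUMO of partner A at B3LYP-D3(BJ)/def2-SVP, 5.9 eV, is smaller than the gap from the HOMO of partner A to the LUMO of partner B at B3LYP-D3(BJ)/def2-SVP, 6.7 eV.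

Then I ask what it costs to distort each partner. The electronic distortion energy of partner B at B3LYP-D3(BJ)/def2-SVP in the gas phase, 9.6 kcal/mol, is smaller than that of partner A, 20.9 kcal/mol. I need the balance of that cost. The 20.9 kcal/mol of electronic energy to distort partner A, the 9.6 kcal/mol of electronic energy to distort partner B and the electronic interaction energy of -19.4 kcal/mol between them add up to the barrier of 11.1 kcal/mol in electronic energy above the separated molecules at B3LYP-D3(BJ)/def2-SVP in the gas phase.

Last comes the climb in free energy from the complex. The calculation closes with a barrier that comes to 25.1 kcal/mol above the complex of the two partners, in free energy (harmonic, 1 M) at ωB97M-V/def2-TZVP//B3LYP-D3(BJ)/def2-SVP in the gas phase. The blind forecast of 25.0 kcal/mol for the barrier in free energy (harmonic, 1 M) above the complex of the two partners at ωB97M-V/def2-TZVP//B3LYP-D3(BJ)/def2-SVP in the gas phase came out 0.1 kcal/mol too low, which counts as a hit.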